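In `CO[c:8]1[cH:1][cH:7]c(=O)o[cH:4]1.c1csc([C:2]#[CH:5])c1>>CO[C:8]1=[CH:1][C@H:7]2C(=O)O[C@@H:4]1[CH:5]=[C:2]2c1cccs1`, the six-membered ring on the left carries a methoxy group on C8, which stands between C1 and C4. C4 is bonded to the ring oxygen, and C7 is bonded to the carbonyl carbon of the ring ester. On the alkyne, C2 carries the thienyl group and the terminal carbon C5 carries a hydrogen. As drawn, from left to right, this step is a Diels-Alder reaction of a 2-pyrone with an alkyne. Two bonds form, C7-C2 and C4-C5. C1-C8 rises to a double bond. C7-C1 drops to a single bond, and C8-C4 drops to a single bond. C2-C5 drops to a double bond. In the product, the ring ester remains as a bridge between C7 and C4.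

From these structures, the pyrone would be a reluctant diene. The forecaster reasoned that delocalization through the ring oxygen and the carbonyl would be surrendered as the ring puckers. The forecaster expected the thienyl group to activate the triple bond only weakly, but it reasoned that the methoxy group on C8 would add some helpful donor-acceptor character. The linear alkyne was also expected to bend strongly on the way to the saddle point. For the overall energy, trading pi bonds for new single bonds should be strongly favorable. The forecaster expected the lost delocalization and the cost of the bicyclic bridge to eat into that gain. The forecaster concluded that the adduct should lie below the separated molecules by a reduced margin.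

What follows is electronic energy at ωB97M-V/def2-TZVP on geometries from B3LYP-D3(BJ)/def2-SVP in the gas phase wherever nothing else is named, with each barrier counted from the separated molecules. The calculation arrives at a barrier in electronic energy above the separated molecules at ωB97M-V/def2-TZVP//B3LYP-D3(BJ)/def2-SVP in the gas phase that comes to 24.0 kcal/mol. Concerning the height of the step, the blind forecast of 29.0 kcal/mol for the barrier in electronic energy above the separated molecules at ωB97M-V/def2-TZVP//B3LYP-D3(BJ)/def2-SVP in the gas phase lies 5.0 kcal/mol over the calculated value.

The same saddle point also has a barrier in electronic energy above the complex of the two partners at ωB97M-V/def2-TZVP//B3LYP-D3(BJ)/def2-SVP in the gas phase that comes to 29.0 kcal/mol.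

The next variation keeps the structures and changes the method. With the saddle point and the minima on both sides kept as optimised at B3LYP-D3(BJ)/def2-SVP, the barrier in electronic energy above the separated molecules in the gas phase comes to 14.0 kcal/mol at B3LYP-D3(BJ)/def2-SVP, 12.5 kcal/mol at B3LYP-D3(BJ)/6-31G(d), 17.4 kcal/mol at B3LYP-D3(BJ)/def2-TZVP, 20.6 kcal/mol at M06-2X/6-311+G(d,p) and 24.0 kcal/mol at ωB97M-V/def2-TZVP. One comparison at a time, set against B3LYP-D3(BJ)/def2-SVP, B3LYP-D3(BJ)/6-31G(d)//B3LYP-D3(BJ)/def2-SVP lowers the barrier, counted from the separated molecules, by 1.5 kcal/mol, both in electronic energy in the gas phase. Likewise, set against B3LYP-D3(BJ)/def2-SVP, B3LYP-D3(BJ)/def2-TZVP//B3LYP-D3(BJ)/def2-SVP raises the barrier, counted from the separated molecules, by 3.4 kcal/mol, both in electronic energy in the gas phase. In the same comparison, set against B3LYP-D3(BJ)/def2-SVP, M06-2X/6-311+G(d,p)//B3LYP-D3(BJ)/def2-SVP raises the barrier, counted from the separated molecules, by 6.6 kcal/mol, both in electronic energy in the gas phase.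

Continuum solvent models come last. The acetonitrile models come first: going from the gas phase to a conductor-like polarizable continuum model of acetonitrile at B3LYP-D3(BJ)/def2-SVP, in electronic energy, moves the barrier, counted from the separated molecules, by 0.4 kcal/mol, which counts as about the same, and going from the gas phase to the SMD (solvation model based on density) continuum model of acetonitrile at B3LYP-D3(BJ)/def2-SVP, in electronic energy, moves the barrier, counted from the separated molecules, by 0.3 kcal/mol, which counts as about the same. The toluene models come next: going from the gas phase to a conductor-like polarizable continuum model of toluene at B3LYP-D3(BJ)/def2-SVP, in electronic energy, moves the barrier, counted from the separated molecules, by 0.3 kcal/mol, which counts as about the same, and going from the gas phase to the SMD (solvation model based on density) continuum model of toluene at B3LYP-D3(BJ)/def2-SVP, in electronic energy, moves the barrier, counted from the separated molecules, by 0.0 kcal/mol, which counts as about the same.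

The step ends with a reaction energy in electronic energy between the minima at the two ends of the path at ωB97M-V/def2-TZVP//B3LYP-D3(BJ)/def2-SVP in the gas phase that comes to -40.4 kcal/mol. The same path has a reaction energy in electronic energy between the minima at the two ends of the path at B3LYP-D3(BJ)/def2-SVP in the gas phase that comes to -35.2 kcal/mol. The step also has a reaction energy in electronic energy between the separate, relaxed molecules of the two sides at ωB97M-V/def2-TZVP//B3LYP-D3(BJ)/def2-SVP in the gas phase that comes to -46.1 kcal/mol. The blind forecast of -22.0 kcal/mol for the reaction energy in electronic energy between the separate, relaxed molecules of the two sides at ωB97M-V/def2-TZVP//B3LYP-D3(BJ)/def2-SVP in the gas phase lies 24.1 kcal/mol over the calculated value.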